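Both rings as drawn have six members and differ at one atom. The 4-methoxyphenyl member is `COc1ccc([C:8]2=[C:9](Cl)[CH2:5][O:6][C:1](=O)[CH2:2]2)cc1>>COc1ccc([C:8]([C:9](Cl)=[CH2:5])=[CH2:2])cc1.O=[C:1]=[O:6]`, and the methoxy member is `CO[C:8]1=[C:9](Cl)[CH2:5][O:6][C:1](=O)[CH2:2]1>>CO[C:8]([C:9](Cl)=[CH2:5])=[CH2:2].O=[C:1]=[O:6]`. C8 carries the group that varies, and C9 beside it carries chlorine. C2 stands next to C8, and C5 stands next to C9. Carbon dioxide leaves with C1 and O6, C2-C1 and C5-O6 being the two bonds that break. The group sits directly on C8, a reacting atom. C2-C8, C5-C9 and C1-O6 each rise to a double bond, and C8-C9 drops to a single bond.

What should this change do to the barrier? The forecaster expected C5-O6 to break ahead of C2-C1. It pictured positive charge gathering over C5, C9 and C8. It reasoned that a methoxy group on C8 would push oxygen lone-pair density straight into that site. It thought the donation of the 4-methoxyphenyl group would be diluted on its way to C8, and that the ring would twist partly out of conjugation. It assumed that the enol ether of the methoxy member would start out somewhat stabilized, and that this would eat into the advantage. It concluded that the methoxy member would have the lower barrier, and it guessed a figure for the gap.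

What follows is electronic energy at ωB97M-V/def2-TZVP on geometries from B3LYP-D3(BJ)/def2-SVP in the gas phase wherever nothing else is named, with each barrier counted from the reactant at its lowest located minimum. On the order of the two barriers: the blind forecast that the methoxy member would have the lower barrier holds: the barrier in electronic energy above the reactant at its lowest located minimum at ωB97M-V/def2-TZVP//B3LYP-D3(BJ)/def2-SVP in the gas phase for the 4-methoxyphenyl member, 44.0 kcal/mol, is higher than that for the methoxy member, 35.8 kcal/mol. The blind forecast of 2.0 kcal/mol for the gap by which the methoxy member would lie below the other, both barriers taken in electronic energy above the reactant at its lowest located minimum at ωB97M-V/def2-TZVP//B3LYP-D3(BJ)/def2-SVP in the gas phase, came out 6.2 kcal/mol too small. Set as one figure in the calculation, the barrier in electronic energy above the reactant at its lowest located minimum at ωB97M-V/def2-TZVP//B3LYP-D3(BJ)/def2-SVP in the gas phase of the 4-methoxyphenyl member lies 8.2 kcal/mol above that of the methoxy member.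

The transition states come next, beginning with the two breaking bonds. By bond order is meant the Wiberg bond order in the IAO basis, at B3LYP-D3(BJ)/def2-SVP. At the transition state of the 4-methoxyphenyl member, C5-O6 is further along than C2-C1, and C5-O6 is further along than C2-C1 at the transition state of the methoxy member.

How far have these bonds come in each member, and how evenly? The two members are about the same in the mean share of their change in bond order that the two breaking bonds have made, the share of its change in bond order that C2-C1 has made, the share of its change in bond order that C5-O6 has made and the synchronicity, all at the transition state.

Where on the path does the saddle point sit? The transition state is central in both members.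

Where does the step end? The reaction energy in electronic energy between the separate, relaxed molecules of the two sides at ωB97M-V/def2-TZVP//B3LYP-D3(BJ)/def2-SVP in the gas phase for the methoxy member, -3.0 kcal/mol, is lower than that for the 4-methoxyphenyl member, 1.8 kcal/mol.

One comparison remains, on the barriers at the level of the geometries: the barrier in electronic energy above the reactant at its lowest located minimum at B3LYP-D3(BJ)/def2-SVP in the gas phase for the methoxy member, 32.5 kcal/mol, is lower than that for the 4-methoxyphenyl member, 37.5 kcal/mol.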